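Let us start with what is drawn. The diene `[CH2:6]=[CH:5][C:1](=[CH2:3])F` carries a fluorine on C1, an inner carbon, with the methylene ends C3 and C6 at the outside. Its partner `C[N:7](C)/[CH:8]=[CH:10]/C=O` has a dimethylamino group on C8, through N7, and an aldehyde group on C10. The whole step is `F[C:1]([CH:5]=[CH2:6])=[CH2:3].C[N:7](C)/[CH:8]=[CH:10]/C=O>>C[N:7](C)[C@H:8]1[CH2:6][CH:5]=[C:1](F)[CH2:3][C@@H:10]1C=O`. C6-C8 forms and C3-C10 forms, so a six-membered ring closes. C5-C1 rises to a double bond. C6-C5 drops to a single bond, C1-C3 drops to a single bond, and C8-C10 drops to a single bond.

How high would we put the climb from the drawing alone? The forecaster reasoned that the amino group feeds electron density into the enal and damps its appetite for the diene. It thought that this, along with the exo approach, should push the barrier above that of a plain enal. For the reaction energy, the forecaster argued that trading two pi bonds for two sigma bonds should release plenty of energy. It expected the loss of conjugation between amino group and aldehyde, and eclipsing in the new ring, to trim that release.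

Now we need a convention: the level is ωB97M-V/def2-TZVP//B3LYP-D3(BJ)/def2-SVP in the gas phase and the energies are given in electronic energy, unless something else is named; a barrier is counted from the separated molecules. For this saddle point we write on the board a 26.5 kcal/mol barrier in electronic energy above the separated molecules at ωB97M-V/def2-TZVP//B3LYP-D3(BJ)/def2-SVP in the gas phase. On the height, the blind forecast of 21.0 kcal/mol for the barrier in electronic energy above the separated molecules at ωB97M-V/def2-TZVP//B3LYP-D3(BJ)/def2-SVP in the gas phase was 5.5 kcal/mol too low. Across the whole step the calculation gives a -32.7 kcal/mol reaction energy in electronic energy between the separate, relaxed molecules of the two sides at ωB97M-V/def2-TZVP//B3LYP-D3(BJ)/def2-SVP in the gas phase. The blind forecast of -38.0 kcal/mol for the reaction energy in electronic energy between the separate, relaxed molecules of the two sides at ωB97M-V/def2-TZVP//B3LYP-D3(BJ)/def2-SVP in the gas phase was 5.3 kcal/mol too low.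

From where do we count? The two partners can meet in a complex, and from that starting point the same saddle point means a 31.7 kcal/mol barrier in electronic energy above the complex of the two partners at ωB97M-V/def2-TZVP//B3LYP-D3(BJ)/def2-SVP in the gas phase. With the geometry's own method, counted from the complex of the two partners the barrier in electronic energy at B3LYP-D3(BJ)/def2-SVP in the gas phase is 7.4 kcal/mol higher than counted from the separated molecules. The depth of the complex is no sharp number here: in a double-zeta basis close partners borrow each other's basis functions, and that lowers both the complex and the transition state by a few kcal/mol against the separated molecules.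

Next we keep the geometries and change the method: the barrier in electronic energy above the separated molecules in the gas phase, always with the saddle point and the minima on both sides as optimised at B3LYP-D3(BJ)/def2-SVP, comes to 20.5 kcal/mol at B3LYP-D3(BJ)/def2-SVP, 24.8 kcal/mol at B3LYP-D3(BJ)/def2-TZVP, 24.1 kcal/mol at ωB97X-D/def2-SVP and 26.5 kcal/mol at ωB97M-V/def2-TZVP. For the basis alone, in electronic energy in the gas phase, the change from B3LYP-D3(BJ)/def2-SVP to B3LYP-D3(BJ)/def2-TZVP//B3LYP-D3(BJ)/def2-SVP raises the barrier, counted from the separated molecules, by 4.3 kcal/mol. For the functional alone, in electronic energy in the gas phase, the change from B3LYP-D3(BJ)/def2-SVP to ωB97X-D/def2-SVP//B3LYP-D3(BJ)/def2-SVP raises the barrier, counted from the separated molecules, by 3.5 kcal/mol.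

The medium comes at the end. In the polar case, going from the gas phase to the SMD (solvation model based on density) continuum model of acetonitrile at B3LYP-D3(BJ)/def2-SVP, in electronic energy, raises the barrier, counted from the separated molecules, by 2.7 kcal/mol. For toluene, going from the gas phase to the SMD (solvation model based on density) continuum model of toluene at B3LYP-D3(BJ)/def2-SVP, in electronic energy, raises the barrier, counted from the separated molecules, by 1.9 kcal/mol.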